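Picture the forecaster at its desk before we open the calculation. It could see the structures of reactant and product, the bonds that change, the level and the medium, and it could see no number from the calculation. You get the same view: `C/[N:4]=[C:3](C)/[C:7](N)=[C:9](\C)O>>C[N:4]1[C@@:9](C)(O)[C:7](N)=[C:3]1C`.

Read the reactant along its chain. N4 carries a methyl group and is double-bonded to C3. C3 carries a methyl group and is joined to C7. C7 carries the amino group and is double-bonded to C9, and C9 carries a methyl group and the hydroxy group. What has to change? C9-N4 forms, C7-C9 drops to a single bond, C7-C3 rises to a double bond, and C3-N4 drops to a single bond. The product is a ring of four atoms: N4, C3, C7 and C9.

What should you make of this with only the drawing to go on? The forecaster reasoned that the chain would close as a thermal electrocyclization of four electrons. It expected the small new ring to make the closure uphill in energy. The forecaster thought the amino and hydroxy groups would lower the barrier somewhat. It expected the cost of the small ring and the lost conjugation to outweigh that help, and the barrier should stay high. And where should the top of the climb sit? The forecaster argued that an uphill closure should have a late transition state. It expected the forming C9-N4 bond to be short by then, and the ring should be on its way to being formed.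

Now open the calculation. Barriers are counted from the minimum at the reactant end of the path; unless something else is named they are given in electronic energy, in the gas phase, at ωB97M-V/def2-TZVP//B3LYP-D3(BJ)/def2-SVP. Start with the overall balance: the calculation arrives at a 13.8 kcal/mol reaction energy in electronic energy between the minima at the two ends of the path at ωB97M-V/def2-TZVP//B3LYP-D3(BJ)/def2-SVP in the gas phase. How high is the climb? You are looking at a barrier of 35.3 kcal/mol in electronic energy above the minimum at the reactant end of the path at ωB97M-V/def2-TZVP//B3LYP-D3(BJ)/def2-SVP in the gas phase; the blind forecast of 38.0 kcal/mol for the barrier in electronic energy above the minimum at the reactant end of the path at ωB97M-V/def2-TZVP//B3LYP-D3(BJ)/def2-SVP in the gas phase lies 2.7 kcal/mol over the calculated value.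

What does the top of that climb look like? The saddle point has a single imaginary frequency of 268i cm-1, and along the path the bonds change in one stage. The new bond comes first to your eye, with C9-N4 at 2.03 Å at the transition state; the forecast of 2.05 Å for C9-N4 is 0.02 Å longer than the calculated value and counts as a hit. The same bond then stands at C9-N4 at 1.51 Å at the product end of the path.

How far have the electrons moved at the saddle point? By bond order is meant the Wiberg bond order in the IAO basis, by charge the IAO charge, at B3LYP-D3(BJ)/def2-SVP. Look at the two atoms of the new bond, and pair C9 with a charge of 0.27 e at the reactant end of the path with C9 with a charge of 0.34 e at the transition state. Its partner shows N4 with a charge of -0.34 e at the reactant end of the path beside N4 with a charge of -0.33 e at the transition state. Next, the bonds themselves: the new one has a C9-N4 bond order of 0.46, and C9-N4 has made 46% of its change in bond order. The other three bonds of the ring show a C7-C9 bond order of 1.11, a C7-C3 bond order of 1.46 and a C3-N4 bond order of 1.36. As to the position along the path, the blind forecast that the transition state would be late does not hold: the transition state is central.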